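Notes to self, structures first. `O=C(C(C)=O)[C@H](F)C[OH:2].CN(c1cc[n+:8]([C:9](C)=O)cc1)C.O=C(C(C)C)[O-:7]>>O=C(C)C([C@@H](C[O:2][C:9](C)=O)F)=O.[OH:7]C(C(C)C)=O.[n:8]1ccc(cc1)N(C)C`. The drawing shows an acyl transfer from an acyl pyridinium ion to an alcohol, with a carboxylate taking the proton. The substrate `[C@H](C[OH:2])(F)C(C(=O)C)=O` has its hydroxyl O2-H2 on a methylene end. The next carbon bears the fluorine and joins the two adjacent ketone carbonyls. The acetyl dimethylaminopyridinium `c1c[n+:8](ccc1N(C)C)[C:9](C)=O` has its acetyl carbon C9 on the ring nitrogen N8, and the ring also carries a dimethylamino group. The isobutyrate `O=C(C(C)C)[O-:7]` bears its negative charge on O7. O2-C9 and H2-O7 form; C9-N8 and O2-H2 break.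

The forecaster had the structures, the changing bonds, the method and the questions, but no number. The forecaster pictured the reactants as a tight ion pair stabilised by electrostatics. It reasoned that part of this stabilisation would be lost once the carboxylate's charge went into the proton transfer. The forecaster argued that the loss of both charges should make the step strongly downhill, and that this should keep the barrier down. It thought the dimethylamino group would make the acyl pyridinium less electrophilic and the pyridine a less eager leaving group.

For the bonds, the forecaster judged that a neutral tetrahedral adduct would be a poor resting point. It concluded that the pyridine should leave with little or no further barrier. It expected C9-N8 at the transition state to be clearly stretched and not fully broken. The forecaster reasoned that the fluorine and the neighbouring diketone would weaken the nucleophilicity of O2 and make H2 more acidic. It also reasoned that O2 would need to lose its proton to become a competent nucleophile, and that the carboxylate would be a very strong base. It expected H2 to be mostly transferred at the transition state.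

The origin of the structures and energies is OrbMol v2 (a neural network potential). The potential stands in for ωB97M-V with def2-TZVPD. The electronic energies were corrected by a small network trained on related steps at the potential's target DFT level. Counting starts at the starting minimum, with gas-phase electronic energy; at the reactant end the molecules lie together as one complex. The step shows an energy of reaction of -8.9 kcal/mol, from one end of the path to the other, the products staying together as one complex. For the saddle point the computation finds a 12.7 kcal/mol barrier. The blind guess of 9.0 kcal/mol for the barrier lay 3.7 kcal/mol too low. Just one starting arrangement and conformer of the partners was followed.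

The bond orders are Wiberg values, computed with GFN2-xTB. Take the carbon-oxygen bond that forms. The saddle point has O2-C9 at 1.99 Å in the transition structure and an O2-C9 bond order of 0.28. The product has an O2-C9 length of 1.37 Å at the path's product end.

Next, the proton. The reactant has an O2-H2 distance of 1.00 Å at the start of the path. The saddle point has an O2-H2 bond order of 0.40 in the transition state and an H2-O7 bond order of 0.42, and the lengths there are an O2-H2 distance of 1.20 Å at the saddle and an H2-O7 distance of 1.22 Å in the transition structure. The guess of 1.12 Å for H2-O7 turned out 0.10 Å too short.

Now C9-N8. The reactant has a C9-N8 length of 1.45 Å at the reactant end. The saddle point has a C9-N8 bond order of 0.84 at the saddle point and a C9-N8 distance of 1.52 Å at the saddle. The forecast of 1.72 Å for C9-N8 ended up 0.20 Å too long. Zero-point energy is missing from the electronic energies, and a hydrogen moves in this step. At the end of this path the pyridine has left the carbon; a shallow tetrahedral adduct on the way is not ruled out at the reference level.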